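Which bonds change in `Clc1cccc(C[C:2]#[CH:3])c1.C[S:8][OH:9]>>C[S@@:8](/[CH:3]=[CH:2]/Cc1cccc(Cl)c1)=[O:9]`, what correction does the barrier of this step carry, and what margin belongs to a further step of its class?

C2-H9 and C3-S8 have to be made, and O9-H9 has to be broken. As drawn, from left to right, this step is a syn addition of a sulfenic acid to an alkyne over five centres, giving the vinyl sulfoxide.

The alkyne is terminal: C3 bears one hydrogen and is triple-bonded to C2, and C2 bears a methylene group. That methylene group joins the alkyne to a benzene ring, and the ring carries a chlorine atom meta to the methylene group. In the sulfenic acid, S8 has two neighbours, a methyl group and O9, and O9 bears H9, the only hydrogen on that oxygen. The two alkyne carbons take different partners: the terminal carbon C3 receives the sulfur atom, and the internal carbon C2 receives H9.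

In the product, C2-C3 is a double bond, and O9 bears no hydrogen. C3 bears S8 and its own hydrogen, while C2 bears the former H9 and the methylene group. S8 and H9 stand on one side of the double bond, and S8 and the methylene group stand trans to each other. S8 has three neighbours, the methyl group, C3 and an oxygen atom drawn with a double bond, and it is a stereocentre with one configuration as drawn.

One level throughout, B3LYP-D3(BJ)/def2-SVP, geometries and harmonic frequencies included; 298.15 K, ideal gases at 1 atm each; in this class two molecules meet at the saddle point; each barrier is taken from the separated molecules.

From electronic to Gibbs free energy a barrier adds three changes: zero-point energy, thermal enthalpy, and entropy times minus the temperature.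

The electronic barrier of this step, 8.7 kcal/mol, becomes 20.9 kcal/mol in free energy: the correction amounts to +12.2 kcal/mol.

Two molecules become one unit at the saddle point, so free motion turns into vibration: the entropy term alone comes to +14.0 kcal/mol.

In the 338 steps counted for this class the median correction is +10.7 kcal/mol, four in five from +9.4 kcal/mol to +12.2 kcal/mol; this step's correction lies at the upper end of that range.

For a further step of the class: its electronic barrier plus 10.7 kcal/mol, margin 1.5 kcal/mol: enough in at least four of five counted steps.

8.7 kcal/mol plus 10.7 kcal/mol makes 19.4 kcal/mol; computed: 20.9 kcal/mol; the gap, 1.5 kcal/mol, lies inside the margin.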